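`[CH:8]#[N+:6][NH-:4].CC(C)(C)[CH:2]=[CH2:9]`

Five atoms make up the ring in which everything happens here: N4, N6 and C8 from one partner, C2 and C9 from the other. The three-atom partner is `[CH:8]#[N+:6][NH-:4]`, a chain with a formal negative charge on the terminal nitrogen N4, a formal positive charge on the middle nitrogen N6, and a triple bond drawn from N6 to the carbon end C8. The two-atom partner is the alkene `CC(C)(C)[CH:2]=[CH2:9]`, where C2 carries the tert-butyl group and C9 is the plain methylene end. The product is `CC(C)(C)[C@@H:2]1[NH:4][N:6]=[CH:8][CH2:9]1`, a five-membered ring with the tert-butyl carbon attached to the nitrogen that still holds its hydrogen.

Reading the two drawings side by side gives the list of changes. C8-C9 forms, joining the carbon end of the chain to the methylene end of the alkene. N4-C2 forms, joining the charged nitrogen to the substituted alkene carbon. C8-N6 drops to a double bond, and C9-C2 drops to a single bond. So two new bonds close the ring, and the multiple bonds inside it pay for them.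

What remains open for somebody who wants to use this cycloaddition? How high is the climb? Where on the way does the top come? How long are the two new bonds near the top, and how do they stand close to the product end? Does the path pause anywhere in between?

Two conventions are needed to follow the path. For the energies, the level is B3LYP-D3(BJ)/def2-SVP in the gas phase and the energies are given in electronic energy, unless something else is named; a barrier is counted from the complex of the two partners. For the bonds, bond orders are Wiberg bond orders in the IAO basis.

The place to look on the reactant side is the pair of gaps across which the partners face each other, carbon to carbon and nitrogen to carbon. In the calculation, 26% into the stretch of the path in which the bonds change, the electronic energy at B3LYP-D3(BJ)/def2-SVP in the gas phase stands at 10.5 kcal/mol above the complex of the two partners; C8-C9 is 2.37 Å long (bond order 0.21), N4-C2 is 2.56 Å long (0.16).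

Next comes the question of the top itself. According to the computed path, the transition state comes at 31% of the stretch of the path in which the bonds change. As for its character, judged by how far the bond changes have come, the transition state is early. The height of the saddle point comes out as a barrier of 10.8 kcal/mol in electronic energy above the complex of the two partners at B3LYP-D3(BJ)/def2-SVP in the gas phase. A single-point energy on the same geometry gives a barrier of 12.4 kcal/mol in electronic energy above the complex of the two partners at ωB97M-V/def2-TZVP//B3LYP-D3(BJ)/def2-SVP in the gas phase.

Beyond the top, the thing to watch is how each of the two gaps turns into a bond. For the carbon-carbon link, C8-C9 reaches half of its change at 45% of the stretch of the path in which the bonds change. For the nitrogen-carbon link, N4-C2 reaches half of its change at 55% of that stretch. On the question of a pause along the way, the path has a single stage.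

What is left is the product end, where the ring is to be compared with the drawn product and its two new single bonds. There, 96% into the stretch of the path in which the bonds change, the electronic energy at B3LYP-D3(BJ)/def2-SVP in the gas phase stands at 42.6 kcal/mol below the complex of the two partners; C8-C9 is 1.53 Å long (bond order 0.99), N4-C2 is 1.75 Å long (0.87).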